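The bonds to be made and broken are read from the labelled atoms on each side: `C/[N:1]=[C:4](\c1ccc(C(=O)C(F)(F)F)cc1)[N:3]=[N+:9]=[N-:2]>>C[n:1]1[c:4](-c2ccc(C(=O)C(F)(F)F)cc2)[n:3][n:9][n:2]1`. The step drawn here, read from left to right, is an azide-tetrazole ring closure.

On the left stands `C/[N:1]=[C:4](/[N:3]=[N+:9]=[N-:2])c1ccc(C(=O)C(F)(F)F)cc1`, an imidoyl azide. Its open chain runs from the methyl group through N1, C4, N3 and N9 to N2. N1 and C4 are joined by a double bond, and C4 carries the azide through N3. The azide ends in N2, the terminal nitrogen, which bears the formal negative charge; N9, the middle nitrogen, bears the formal positive charge. On the right stands `Cn1nnnc1-c1ccc(C(=O)C(F)(F)F)cc1`, a tetrazole: a five-membered ring of four nitrogens and one carbon. One molecule goes in and one comes out, with the same atoms, and the product as drawn carries no formal charges.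

The one new connection is N1-N2. It joins the imine nitrogen to the open end of the azide, so the chain closes on itself. No bond breaks as drawn: every atom keeps the neighbours it had, and N1 and N2 each gain one. The rest of the work is a shift of bonding along the chain. C4-N3, a single bond on the left, gains double-bond character. N1-C4, a double bond on the left, drops to a single bond, and so does N3-N9. N9-N2 is a bond of the azide on the left and a bond of the ring on the right.

Now the groups at the reacting atoms. N3, N9 and N2 carry no group at all, and in the product these three nitrogens stand in a row with only ring bonds. N1 carries the methyl group on both sides of the arrow, and in the product that methyl-bearing nitrogen stands between N2 and C4. C4 carries a benzene ring on both sides of the arrow. Opposite C4, at the para position of that ring, sits a trifluoroacetyl group: a ketone carbonyl joined to the ring on one side and to a trifluoromethyl group on the other.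

A bond's progress is the share made of its change in Wiberg bond order from end to end of the path; the energies, electronic, in the gas phase, at B3LYP-D3(BJ)/def2-SVP, count from the minimum at the reactant end of the path. 13.2 kcal/mol is the barrier, -17.8 kcal/mol the reaction energy. The saddle point has N1-N2 at 2.19 Å (bond order 0.32). The 382 steps of its class, computed alike, have a median of 36% for how far the forming bond has come at the saddle point, and eight of ten lie between 23% and 39%; here it is 23%: this step lies at the lower edge of that span. Halved at the median of their reaction energies, +0.9 kcal/mol, these steps show a median of 25% at the saddle points of the half with the lower reaction energies and of 38% in the other half: in this class the bonds have come less far at the saddle points of the steps with the lower reaction energies; this step is of the half with the lower reaction energies. Beside two other classes computed alike, from the most downhill on, each with its median reaction energy and the median of how far the bonds have come at its saddle points: 120 steps of the kind an epoxidation of an alkene by a peracid (the Prilezhaev reaction): -52.6 kcal/mol, 28%; 162 steps of the kind a [3,3]-sigmatropic rearrangement of an allylic cyanate or thiocyanate to an isocyanate or isothiocyanate: -29.8 kcal/mol, 38%; this step's own class, 382 steps: +0.9 kcal/mol, 36%. At the more reliable ωB97M-V/def2-TZVP the median reaction energy for this step's class would be about -5 kcal/mol in place of +0.9 kcal/mol, so over half of the steps counted for it are downhill, not uphill.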